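Notes to self on a four-atom exchange. What the forecaster could see: the two reactants `[H]/N=[CH:9]\[O:6]N` and `N[CH:8]=O`, the two products `N=[CH2:9]` and `N[O:6][C:8](N)=O`, and the bonds that change. What it could not see: any energy, any length, any bond order of the calculation.

Reading the drawn structures myself. H8 sits on C8, the carbonyl carbon that also carries an amino group. O6 sits on C9, the imine carbon, and O6 carries an amino group of its own. In the products the former H8 is on C9 and O6 is on C8. C8-H8 breaks and C9-O6 breaks. C9-H8 forms and O6-C8 forms. The reacting atoms C8, H8, C9 and O6 form a ring of four atoms at the transition state.

Now the forecast. The forecaster pictured H8 leaving C8 as a hydride toward C9, with the aminooxy oxygen going the opposite direction onto C8. The forecaster reasoned that H8 would have to bridge the two carbons on one side of a small ring while O6 bridges the same two carbons on the other side. It reasoned that the orbital alignment in such a ring should be poor, and so it expected a high barrier. For the hydrogen, the forecaster expected a position roughly equidistant from C8 and C9. The breaking C8-H8 bond should, in the forecaster's view, be somewhat stretched from its normal length, and the forming C9-H8 bond was expected to be only a little longer than that. The forecaster expected a mildly exothermic reaction. From that and from the nearly symmetric bridging it guessed a central transition state.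

The saddle point and the energies are the RGD1 data set's: electronic energies at B3LYP-D3/TZVP in the gas phase, each side as the set optimised it, each molecule on its own. The set assigned the saddle point to this reaction with a trained classifier and reports no path followed from it at a DFT level. Bond orders (Wiberg, IAO basis) and IAO charges are ours, at B3LYP-D3(BJ)/def2-SVP on the set's geometries.

Geometry comes before energy in these notes. On the hydrogen side of the ring, the optimised saddle point has C8-H8 at 1.32 Å at the transition state. For this breaking bond, the forecast of 1.38 Å for C8-H8 was 0.06 Å too long, which counts as a hit. The partner contact of the same hydrogen appears as C9-H8 at 1.36 Å. The forecast of 1.42 Å for C9-H8 was 0.06 Å too long, which counts as a hit. On the oxygen side, the optimised structure has O6-C8 at 1.78 Å and C9-O6 at 1.97 Å.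

Next question: how far has each bond come at the saddle point, counted in bond order? For the hydrogen pair, C8-H8 stands at 48% of its change in bond order, and C9-H8 stands at 44% of its change in bond order. For the oxygen pair, O6-C8 stands at 45% of its change in bond order, and C9-O6 stands at 68% of its change in bond order. Setting three of them side by side, C9-H8, O6-C8 and C8-H8 are about equally far along at the transition state. The fourth stands apart: C9-O6 is further along than O6-C8 at the transition state. Over the whole ring, the four forming and breaking bonds have made 51% of their change in bond order on average at the transition state. On the look of the saddle point, then: the blind forecast that the transition state would be central holds: this is a central transition state.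

Energies go here, at the bottom of the page. Between the two sides the calculation finds a reaction energy of -3.9 kcal/mol. The way back has a reverse barrier of 71.3 kcal/mol above the separate products. In the forward direction the climb comes out as a 67.4 kcal/mol barrier above the separate reactants. Set against that number, the blind forecast of 48.0 kcal/mol for the barrier was 19.4 kcal/mol too low. A second calculation, at the more reliable ωB97M-V/def2-TZVP//B3LYP-D3(BJ)/def2-SVP and with each molecule at its lowest located minimum, gives this step a forward barrier of 79.4 kcal/mol.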